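Begin with what the forecaster could see: two structures, the bonds that change, the level, the medium and the question asked. It saw no number from the calculation. You can stand in the same place, so look at the step: `C[S:6]CC1OCCO1.C[CH2:7][Br:4]>>C[S@+:6](CC1OCCO1)[CH2:7]C.[Br-:4]`. The step drawn here, read from left to right, is a bimolecular alkylation of a sulfide by an alkyl halide to a sulfonium salt. Partner A is `C[S:6]CC1OCCO1`, which bears S6, and partner B is `C[CH2:7][Br:4]`, which bears Br4 and C7.

What can you read off the drawing? Partner A holds a five-membered ring with two oxygen atoms. A methylene joins that ring to S6, and S6 also bears a methyl group. In partner B, C7 bears Br4 and a methyl group. S6-C7 forms and C7-Br4 breaks. The left side holds two neutral molecules, and the right side holds a sulfonium cation and a bromide anion.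

How high should the barrier be? The forecaster reasoned that sulfur would be a good match for carbon bearing bromine. It thought the sulfur would be soft and polarizable yet not strongly basic. The two ring oxygens might mute the sulfur lone pairs a little through the intervening methylene, but the forecaster judged that effect minor. The forecaster thought C7 would be open to attack, with only a methyl group beside it. Bromide should be a good leaving group. The forecaster concluded that these points led to one figure for the barrier.

And the transition state? The forecaster reasoned that a synchronous displacement at a primary carbon should place it near the middle of the path. The forecaster argued that a polar medium should stabilize the developing ionic character and keep the transition state from being pushed late. The forecaster expected C7-Br4 to be clearly stretched at that point. S6-C7 should still be long there.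

Now to the calculation. The level is ωB97M-V/def2-TZVP//B3LYP-D3(BJ)/ma-def2-SVP (with p functions on hydrogen) in a conductor-like polarizable continuum model of acetonitrile and the energies are given in electronic energy with zero-point energy, unless something else is named; a barrier is counted from the separated molecules; the geometries were optimised in that medium too. How high is the climb? In the calculation, keeping the structures of the saddle point and of the minima on both sides as B3LYP-D3(BJ)/ma-def2-SVP (with p functions on hydrogen) gave them, the barrier in electronic energy with zero-point energy above the separated molecules in a conductor-like polarizable continuum model of acetonitrile is 12.6 kcal/mol at B3LYP-D3(BJ)/ma-def2-SVP (with p functions on hydrogen), 12.9 kcal/mol at B3LYP-D3(BJ)/def2-TZVP, 19.1 kcal/mol at M06-2X/def2-TZVP, 16.1 kcal/mol at PBE0-D3(BJ)/def2-TZVP and 19.2 kcal/mol at ωB97M-V/def2-TZVP. The blind forecast of 22.0 kcal/mol for the barrier in electronic energy with zero-point energy above the separated molecules at ωB97M-V/def2-TZVP//B3LYP-D3(BJ)/ma-def2-SVP (with p functions on hydrogen) in a conductor-like polarizable continuum model of acetonitrile was 2.8 kcal/mol too high.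

What about the balance of the whole step? Here you have a reaction energy of -5.5 kcal/mol in electronic energy with zero-point energy between the separate, relaxed molecules of the two sides at ωB97M-V/def2-TZVP//B3LYP-D3(BJ)/ma-def2-SVP (with p functions on hydrogen) in a conductor-like polarizable continuum model of acetonitrile. And what does the medium do to the barrier? Look at this comparison: going from the gas phase to a conductor-like polarizable continuum model of acetonitrile at B3LYP-D3(BJ)/ma-def2-SVP (with p functions on hydrogen), both on the geometries optimised in a conductor-like polarizable continuum model of acetonitrile, in electronic energy, lowers the barrier, counted from the separated molecules, by 10.2 kcal/mol.

Where does the cost of reaching the saddle point lie? The electronic distortion energy of partner B at B3LYP-D3(BJ)/ma-def2-SVP (with p functions on hydrogen) in a conductor-like polarizable continuum model of acetonitrile, 22.4 kcal/mol, is larger than that of partner A, 0.4 kcal/mol. Against that, the calculation sets an electronic interaction energy of -10.2 kcal/mol between the two distorted partners at the transition state at B3LYP-D3(BJ)/ma-def2-SVP (with p functions on hydrogen) in a conductor-like polarizable continuum model of acetonitrile.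

Now follow the bonds along the path. Along the path the bonds change in one stage. Take the breaking bond: the optimised structures have C7-Br4 at 2.00 Å at the reactant end of the path and C7-Br4 at 2.57 Å at the transition state. On the length of this bond at the saddle point, the forecast of 2.45 Å for C7-Br4 was 0.12 Å too short, which counts as a hit.

What about the forming bond? The computed path has S6-C7 at 2.51 Å and S6-C7 at 1.84 Å at the product end of the path. The blind forecast of 2.35 Å for S6-C7 at the transition state was 0.16 Å too short.

You can also follow the electrons. Here, by bond order is meant the Wiberg bond order in the IAO basis, by charge the IAO charge, at B3LYP-D3(BJ)/ma-def2-SVP (with p functions on hydrogen). On the leaving atom you find a charge of -0.16 e on Br4 at the reactant end of the path and a charge of -0.66 e on Br4 at the transition state. On the attacking atom you find a charge of 0.04 e on S6 at the reactant end of the path and a charge of 0.26 e on S6 at the transition state. The carbon between them carries a charge of -0.23 e on C7 at the reactant end of the path and a charge of -0.11 e on C7 at the transition state.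

Finally, how far have the bonds come at the saddle point? The calculation has S6-C7 with a bond order of 0.38 and C7-Br4 with a bond order of 0.42. In terms of progress, S6-C7 has covered 39% of the way to its product bond order, and C7-Br4 has covered 56% of the way to its product bond order. On average the two forming and breaking bonds stand at 48% of their change in bond order. The blind forecast that the transition state would be central holds: this is a central transition state.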